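Student: Both hydrogens leave the same carbon here, so what does the route to the hydrogen molecule look like?

Start with what is drawn. The reactant `O=C1CC=C[CH2:5][NH:2]1` is a six-membered ring. C5 is a saturated carbon that carries H5a and H5b. On one side it is joined to the ring nitrogen N2, which bears a hydrogen of its own and is attached to the carbonyl carbon. On the other side C5 is joined to a carbon of the ring alkene. The products are `[H][H]` and `O=C1CC=C[C-:5]=[NH+:2]1`, in which C5 is drawn with a negative formal charge and N2 with a positive one. Reading the two sides against each other, C5-H5a breaks, C5-H5b breaks, and H5a-H5b forms. C5-N2 goes from a single to a double bond, and the rest of the ring is drawn unchanged.

A forecaster who saw only these structures tried to call the outcome. The forecaster reasoned that two strong bonds from carbon to hydrogen would have to be largely given up before the new bond between the hydrogens could pay anything back. It thought that the ring left behind would be costly in energy, since the nitrogen lone pair was thought to be already shared with the carbonyl group. A very demanding barrier was therefore expected. The forecaster argued that such a costly step should have a late transition state. It also reasoned that the two hydrogens would leave unevenly, so that C5-H5b should stretch while H5a stayed attached. Only then, the forecaster thought, would H5a-H5b begin to form. The path was expected to run in two stages.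

Now walk along the computed path. Two conventions are needed: unless something else is named, an energy here is an electronic energy at B3LYP-D3(BJ)/def2-SVP in the gas phase, and a barrier is counted from the minimum at the reactant end of the path, and bond orders are Wiberg bond orders in the IAO basis.

Look at where the two hydrogens stand relative to C5 and to each other near the start: 3% into the stretch of the path in which the bonds change, the electronic energy at B3LYP-D3(BJ)/def2-SVP in the gas phase stands at 39.8 kcal/mol above the minimum at the reactant end of the path; H5a-H5b is 1.56 Å long (bond order 0.01), C5-H5a is 1.09 Å long (0.93), C5-H5b is 1.49 Å long (0.77).

Where does the top of the path lie? In the calculation, the transition state lies at 47% of the stretch of the path in which the bonds change. On its position, the blind forecast that the transition state would be late does not hold: judged by how far the bond changes have come, the transition state is central.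

How high is that top? The path itself shows a barrier in electronic energy above the minimum at the reactant end of the path at B3LYP-D3(BJ)/def2-SVP in the gas phase that comes to 80.3 kcal/mol. A single-point energy on the same geometries yields a barrier in electronic energy above the minimum at the reactant end of the path at ωB97M-V/def2-TZVP//B3LYP-D3(BJ)/def2-SVP in the gas phase that comes to 87.5 kcal/mol. For the height, the blind forecast of 90.0 kcal/mol for the barrier in electronic energy above the minimum at the reactant end of the path at B3LYP-D3(BJ)/def2-SVP in the gas phase was 9.7 kcal/mol too high.

Beyond the top, look again at the same three distances, and at the separation between the two hydrogens in particular: 76% into the stretch of the path in which the bonds change, the electronic energy at B3LYP-D3(BJ)/def2-SVP in the gas phase stands at 75.9 kcal/mol above the minimum at the reactant end of the path; H5a-H5b is 0.79 Å long (bond order 0.82), C5-H5a is 1.73 Å long (0.17), C5-H5b is 2.38 Å long (0.12).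

Do the three bonds change one after the other? Each bond has its own midpoint on the path. For the bond to H5b, C5-H5b reaches half of its change at 37% of the stretch of the path in which the bonds change. For the other two, C5-H5a reaches half of its change at 50% of that stretch, and H5a-H5b reaches half of its change at 50% of that stretch. Turning to the sequence: the blind forecast that C5-H5b would change before H5a-H5b along the path has the numbers leaning for it: they put C5-H5b ahead, though not by enough on every measure for a firm call.

That leaves the outline of the path as a whole. The forecast that the path would run in two stages does not hold: the path has a single stage.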